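`FC(F)(F)O[C:7]1=[C:1](C(F)(F)F)[C@H:5]2CC[C@@H:3]1[C:8]2=[O:9]`

The trifluoromethyl group stands on C1 and the trifluoromethoxy group on C7, and these two carbons share a double bond. C1 is bonded to the bridgehead carbon C5, C7 to the bridgehead carbon C3, and each bridgehead carries one hydrogen. A carbonyl carbon, C8, double-bonded to O9, spans C3 and C5, while two methylene groups link the same bridgeheads on the other side. The reaction as drawn is `FC(F)(F)O[C:7]1=[C:1](C(F)(F)F)[C@H:5]2CC[C@@H:3]1[C:8]2=[O:9]>>[O+:9]#[C-:8].FC(F)(F)O[C:7]1=[CH:3]CC[CH:5]=[C:1]1C(F)(F)F`. As drawn, from left to right, this step is a cheletropic loss of carbon monoxide from a cyclic ketone to a diene. Reading across the arrow, C3-C8 breaks, C5-C8 breaks, C8-O9 rises to a triple bond, and C8 leaves with O9 as carbon monoxide. In the remaining six-membered ring, C3-C7 rises to a double bond, C1-C5 rises to a double bond, and C7-C1 drops to a single bond.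

The saddle point and the minima on both sides were optimised at B3LYP-D3(BJ)/def2-SVP in the gas phase. Every other level enters as a single point on those structures. How high is the saddle point above the bicyclic ketone, what is the energy balance between the separate molecules, and how far do these numbers differ from one level to another? Unless the sentence names something else, read every energy as electronic energy at B3LYP-D3(BJ)/def2-SVP in the gas phase and every barrier as measured from the reactant at its lowest located minimum. For the passage through the saddle point, the calculation finds a barrier of 33.3 kcal/mol above the reactant at its lowest located minimum, in electronic energy at B3LYP-D3(BJ)/def2-SVP in the gas phase. The balance of the whole step is a reaction energy that comes to 9.2 kcal/mol between the separate, relaxed molecules of the two sides, in electronic energy at B3LYP-D3(BJ)/def2-SVP in the gas phase.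

The next level, B3LYP/def2-SVP, keeps the basis set of the optimisation. What does it give for the saddle point? Its single point yields a barrier of 33.9 kcal/mol above the reactant at its lowest located minimum, in electronic energy at B3LYP/def2-SVP//B3LYP-D3(BJ)/def2-SVP in the gas phase. For the two sides of the step, the same structures of the minima lead to a reaction energy that comes to 5.2 kcal/mol between the separate, relaxed molecules of the two sides, in electronic energy at B3LYP/def2-SVP//B3LYP-D3(BJ)/def2-SVP in the gas phase. In electronic energy in the gas phase, the change from B3LYP-D3(BJ)/def2-SVP to B3LYP/def2-SVP//B3LYP-D3(BJ)/def2-SVP moves the barrier, counted from the reactant at its lowest located minimum, by 0.6 kcal/mol: the two values count as about the same.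

The remaining level, M06-2X/6-311+G(d,p), brings another functional and another basis set. Its single point on the saddle point and the reactant minimum leads to a barrier of 32.7 kcal/mol above the reactant at its lowest located minimum, in electronic energy at M06-2X/6-311+G(d,p)//B3LYP-D3(BJ)/def2-SVP in the gas phase. The balance of the step then stands as a reaction energy that comes to 3.4 kcal/mol between the separate, relaxed molecules of the two sides, in electronic energy at M06-2X/6-311+G(d,p)//B3LYP-D3(BJ)/def2-SVP in the gas phase. In electronic energy in the gas phase, the change from B3LYP-D3(BJ)/def2-SVP to M06-2X/6-311+G(d,p)//B3LYP-D3(BJ)/def2-SVP moves the barrier, counted from the reactant at its lowest located minimum, by 0.6 kcal/mol: the two values count as about the same.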